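What sits on the reacting atoms? In `CCOC(=O)[C:8]1=[CH:2][N:10](C)[C:6](=[O:3])[C:9]1=[O:1]` a five-membered ring holds N10, which bears a methyl group. C6 is a carbonyl carbon bonded to N10 and to C9, and C9 is a second carbonyl carbon. C9 is bonded to C8, which carries the ethyl ester group and is double-bonded to C2, and C2 closes the ring at N10.

What does the step do to this ring? The reaction as drawn is `CCOC(=O)[C:8]1=[CH:2][N:10](C)[C:6](=[O:3])[C:9]1=[O:1]>>CCOC(=O)[C:8](/[CH:2]=[N:10]/C)=[C:9]=[O:1].[C-:6]#[O+:3]`.

As drawn, from left to right, this step is a loss of carbon monoxide from a pyrrole-2,3-dione to an imidoylketene.

The two bonds to break are N10-C6 and C6-C9, and C6 leaves with O3 as `[C-]#[O+]`. As drawn, N10-C2 rises to a double bond, C9-C8 rises to a double bond and C8-C2 drops to a single bond. What remains is the open chain `CCOC(=O)C(=C=O)/C=N/C`.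

How hard should this step be? The forecaster reasoned that N10 and its methyl group would readily give up the lone pair to the new double bond. It reasoned that the ester group on C8 should pull electron density along the chain and stabilise the ketene end. The forecaster thought that two adjacent ring carbonyl groups would repel each other and that relief of this repulsion should favour the opening. From these groups one would expect a thermally reachable barrier that the nitrogen and the ester group should lower.

What should the overall energy be? The forecaster expected the electronic reaction energy to be uphill. It argued that the strong triple bond of carbon monoxide should repay the two broken single bonds only in part. The forecaster reasoned that the lost ring conjugation would count against the product as well.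

How high is the barrier, then? Here the level is ωB97M-V/def2-TZVP//B3LYP-D3(BJ)/def2-SVP in the gas phase, energies are told in electronic energy and a barrier is measured from the reactant at its lowest located minimum, save where something else is named. The calculation gives a 38.2 kcal/mol barrier in electronic energy above the reactant at its lowest located minimum at ωB97M-V/def2-TZVP//B3LYP-D3(BJ)/def2-SVP in the gas phase. The blind forecast of 34.0 kcal/mol for the barrier in electronic energy above the reactant at its lowest located minimum at ωB97M-V/def2-TZVP//B3LYP-D3(BJ)/def2-SVP in the gas phase turned out 4.2 kcal/mol too low.

What do other levels give on the same geometries? Keeping the structures of the saddle point and of the minima on both sides as B3LYP-D3(BJ)/def2-SVP gave them, the barrier in electronic energy above the reactant at its lowest located minimum in the gas phase is 39.4 kcal/mol at B3LYP-D3(BJ)/def2-SVP, 37.1 kcal/mol at B3LYP-D3(BJ)/6-31G(d), 47.0 kcal/mol at PBE0-D3(BJ)/def2-SVP, 41.5 kcal/mol at ωB97X-D/6-311+G(d,p) and 38.2 kcal/mol at ωB97M-V/def2-TZVP. Three of these barriers can also be read as shifts. In the first comparison, set against B3LYP-D3(BJ)/def2-SVP, B3LYP-D3(BJ)/6-31G(d)//B3LYP-D3(BJ)/def2-SVP lowers the barrier, counted from the reactant at its lowest located minimum, by 2.3 kcal/mol; both barriers are in electronic energy in the gas phase. In the second, set against B3LYP-D3(BJ)/def2-SVP, PBE0-D3(BJ)/def2-SVP//B3LYP-D3(BJ)/def2-SVP raises the barrier, counted from the reactant at its lowest located minimum, by 7.6 kcal/mol; both barriers are in electronic energy in the gas phase. In the third, set against B3LYP-D3(BJ)/def2-SVP, ωB97X-D/6-311+G(d,p)//B3LYP-D3(BJ)/def2-SVP raises the barrier, counted from the reactant at its lowest located minimum, by 2.1 kcal/mol; both barriers are in electronic energy in the gas phase.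

What happens once a continuum medium surrounds the molecule? At B3LYP-D3(BJ)/def2-SVP, in electronic energy, a conductor-like polarizable continuum model of toluene in place of the gas phase raises the barrier, counted from the reactant at its lowest located minimum, by 3.6 kcal/mol. At B3LYP-D3(BJ)/def2-SVP, in electronic energy, the SMD (solvation model based on density) continuum model of toluene in place of the gas phase raises the barrier, counted from the reactant at its lowest located minimum, by 4.8 kcal/mol. The second medium gives its own pair of shifts. At B3LYP-D3(BJ)/def2-SVP, in electronic energy, a conductor-like polarizable continuum model of acetonitrile in place of the gas phase raises the barrier, counted from the reactant at its lowest located minimum, by 6.6 kcal/mol. At B3LYP-D3(BJ)/def2-SVP, in electronic energy, the SMD (solvation model based on density) continuum model of acetonitrile in place of the gas phase raises the barrier, counted from the reactant at its lowest located minimum, by 8.2 kcal/mol.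

Where does the step lead? The calculation finds a reaction energy of 31.0 kcal/mol in electronic energy between the minima at the two ends of the path at B3LYP-D3(BJ)/def2-SVP in the gas phase. The same path has a reaction energy of 23.0 kcal/mol in electronic energy between the minima at the two ends of the path at ωB97M-V/def2-TZVP//B3LYP-D3(BJ)/def2-SVP in the gas phase. The two sides show a reaction energy of 25.0 kcal/mol in electronic energy between the separate, relaxed molecules of the two sides at ωB97M-V/def2-TZVP//B3LYP-D3(BJ)/def2-SVP in the gas phase. The blind forecast of 8.0 kcal/mol for the reaction energy in electronic energy between the separate, relaxed molecules of the two sides at ωB97M-V/def2-TZVP//B3LYP-D3(BJ)/def2-SVP in the gas phase turned out 17.0 kcal/mol too low.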